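`COC(=O)O[C:5](=[CH2:3])[CH2:9][CH2:7][C:1](OC(=O)OC)=[CH2:2]`

The ring of atoms in which the bonds change is made of C3, C5, C9, C7, C1 and C2, six atoms at the saddle point of the step `COC(=O)O[C:5](=[CH2:3])[CH2:9][CH2:7][C:1](OC(=O)OC)=[CH2:2]>>COC(=O)O[C:5]([CH2:3][CH2:2][C:1](OC(=O)OC)=[CH2:7])=[CH2:9]`. On the left of the drawing these carbons form an open chain. C3 and C2 are its two methylene ends, each joined by a double bond to its neighbour, C5 and C1. C9 and C7 are the two methylene groups in the middle of the chain, and C5 and C1 each bear a carbonate group through oxygen. Reading across to the right of the drawing, C3-C2 forms and C9-C7 breaks. C5-C9 and C7-C1 each rise to a double bond, while C3-C5 and C1-C2 each drop to a single bond. As drawn, from left to right, this step is a Cope rearrangement. The molecules on the two sides of this step are the same, though atoms have changed places: the step is degenerate.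

The saddle point and the minima on both sides were optimised at B3LYP-D3(BJ)/def2-SVP in the gas phase, and at that saddle point the six atoms of the ring lie as a boat. Every other level here is a single point on those geometries. How high is the barrier at the level of the geometry? What does each single point do to that barrier? What energy separates the two sides of the step? What follows is electronic energy at B3LYP-D3(BJ)/def2-SVP in the gas phase, with each barrier counted from the reactant at its lowest located minimum, wherever nothing else is named.

The shifts come ahead of the barriers themselves. A single point with the same functional name stands at the head of the series: set against B3LYP-D3(BJ)/def2-SVP, B3LYP/def2-SVP//B3LYP-D3(BJ)/def2-SVP raises the barrier, counted from the reactant at its lowest located minimum, by 2.8 kcal/mol; both barriers are in electronic energy in the gas phase. Another functional name on the same basis set comes next: set against B3LYP-D3(BJ)/def2-SVP, PBE0-D3(BJ)/def2-SVP//B3LYP-D3(BJ)/def2-SVP raises the barrier, counted from the reactant at its lowest located minimum, by 2.1 kcal/mol; both barriers are in electronic energy in the gas phase. Two levels remain, with one functional name between them and two basis sets. On the basis set that differs from that of the geometry, set against B3LYP-D3(BJ)/def2-SVP, ωB97X-D/6-311+G(d,p)//B3LYP-D3(BJ)/def2-SVP raises the barrier, counted from the reactant at its lowest located minimum, by 6.5 kcal/mol; both barriers are in electronic energy in the gas phase. On the basis set of the geometry, set against B3LYP-D3(BJ)/def2-SVP, ωB97X-D/def2-SVP//B3LYP-D3(BJ)/def2-SVP raises the barrier, counted from the reactant at its lowest located minimum, by 7.1 kcal/mol; both barriers are in electronic energy in the gas phase.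

Now the barriers themselves, in the same order of levels, with the level of the geometry in front. One set of structures, the saddle point and the minima on both sides as optimised at B3LYP-D3(BJ)/def2-SVP, gives a barrier in electronic energy above the reactant at its lowest located minimum in the gas phase of 40.7 kcal/mol at B3LYP-D3(BJ)/def2-SVP, 43.5 kcal/mol at B3LYP/def2-SVP, 42.8 kcal/mol at PBE0-D3(BJ)/def2-SVP, 47.2 kcal/mol at ωB97X-D/6-311+G(d,p) and 47.8 kcal/mol at ωB97X-D/def2-SVP.

What remains is the energy between the two sides of the drawing, taken in that order once more. The series opens with a -0.1 kcal/mol reaction energy at B3LYP-D3(BJ)/def2-SVP in the gas phase, in electronic energy, between the reactant and the product, each at its lowest located minimum, and next comes a 0.5 kcal/mol reaction energy at B3LYP/def2-SVP//B3LYP-D3(BJ)/def2-SVP in the gas phase, in electronic energy, between the reactant and the product, each at its lowest located minimum. Then stands a -0.1 kcal/mol reaction energy at PBE0-D3(BJ)/def2-SVP//B3LYP-D3(BJ)/def2-SVP in the gas phase, in electronic energy, between the reactant and the product, each at its lowest located minimum. The two remaining entries are a 0.6 kcal/mol reaction energy at ωB97X-D/6-311+G(d,p)//B3LYP-D3(BJ)/def2-SVP in the gas phase, in electronic energy, between the reactant and the product, each at its lowest located minimum and a 0.1 kcal/mol reaction energy at ωB97X-D/def2-SVP//B3LYP-D3(BJ)/def2-SVP in the gas phase, in electronic energy, between the reactant and the product, each at its lowest located minimum.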